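Two bonds change in `c1c(c(ccc1)C)C[N:2]1CCN(CCC1)c1c(c([nH]nc1)=O)Br.C=C[CH2:7][Br:6]>>C=C[CH2:7][N@@+:2]1(Cc2ccccc2C)CCCN(c2cn[nH]c(=O)c2Br)CC1.[Br-:6]`: N2-C7 forms and C7-Br6 breaks. What happens here is a substitution of halide by a tertiary amine. The substrate holds a seven-membered ring with two nitrogens in it. One of these, N2, carries the methylbenzyl group and two ring carbons. In the allyl bromide, C7 is the methylene carbon that holds Br6. In the product N2 has four bonds to carbon and a formal positive charge, and Br6 stands alone as bromide.

How high is the barrier between these two sides? A sceptic asks two things of any answer: which kind of energy is meant, and what is the zero? One convention comes with the numbers: values are gas-phase electronic energy, counted from the isolated molecules, save where noted. Energies and geometries are those of a neural network potential, OrbMol v2. On that footing this step has a 22.4 kcal/mol barrier in electronic energy above the isolated molecules. The barrier comes from a single starting conformer.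

That figure holds no vibrations. What happens to it when they enter? In the treatment after Grimme, each vibration's entropy lies between that of a harmonic oscillator and that of a free rotor, the softer the vibration the closer to the rotor, while zero-point energy and enthalpy stay harmonic. Next comes a 38.0 kcal/mol barrier in free energy (Grimme's treatment of low modes, 298 K, 1 atm) above the separate molecules. Set beside the figure before it, the barrier from the separate molecules grows by 15.6 kcal/mol as free energy takes the place of electronic energy.

The second question remains open. Two molecules offer two zeros: the partners apart, and the partners held as one pair. What does the barrier read from the pair? Back in electronic energy, the same saddle point carries a 30.9 kcal/mol barrier in electronic energy above the complex of the two partners. The electronic barrier is 8.5 kcal/mol higher from the complex of the two partners than from the separate molecules. In free energy, the calculation places it at a 32.4 kcal/mol barrier in free energy above the complex of both partners. The potential imitates ωB97M-V with def2-TZVPD.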